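`O=[C:9]1[CH2:8][CH:2]=[CH:4][C@H:3](C2CCCC2)[O:7]1>>O=[C:9]=[O:7].C1CCC(/[CH:3]=[CH:4]\[CH:2]=[CH2:8])C1`

`O=[C:9]1[CH2:8][CH:2]=[CH:4][C@@H:3](c2ccc(F)cc2)[O:7]1>>O=[C:9]=[O:7].Fc1ccc(/[CH:3]=[CH:4]\[CH:2]=[CH2:8])cc1`

The pair shown is made of two reactions of a single class: each time, from left to right as drawn, a retro-hetero-Diels-Alder loss of carbon dioxide from a 3,6-dihydro-2-pyranone to a diene.

Same in both members: the left-hand side is one molecule, a six-membered ring of one oxygen and five carbons, and the right-hand side is two molecules, carbon dioxide and an open-chain diene. Ring order to keep in mind: O7, C9, C8, C2, C4, C3, then back to O7. C9 carries the carbonyl oxygen, C8 is a methylene, and a double bond joins C2 and C4. Gone on the right: C8-C9 and C3-O7 both break, so the ring is open. C9 and its two oxygens make up the carbon dioxide, where O7-C9 rises to a double bond. New in the chain: C8-C2 rises to a double bond, C4-C3 rises to a double bond, and C2-C4 drops to a single bond. The one changed group is the substituent on C3: a cyclopentyl ring in the cyclopentyl member, a 4-fluorophenyl ring in the 4-fluorophenyl member. On the left it sits directly on C3, an atom that loses its bond to O7. On the right it sits on that same C3, now an end carbon of the diene, with C8 as the opposite end. The fluorine stands on the aryl carbon opposite the one bonded to C3.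

Right-hand side less left-hand side, taken between the separate, relaxed molecules of the two sides: that is either member's reaction energy; gas phase and electronic energy are common to the four reaction energies; reaction energies are ranked with their signs, the more negative being the lower, and not ranked at 1.0 kcal/mol or less apart; the four numbers rest on the structures optimised at B3LYP-D3(BJ)/def2-SVP.

The cyclopentyl member has a reaction energy of 4.9 kcal/mol at B3LYP-D3(BJ)/def2-SVP, the 4-fluorophenyl member one of -0.8 kcal/mol; the two differ by 5.7 kcal/mol, with the 4-fluorophenyl member the lower.

At B3LYP-D3(BJ)/def2-TZVP the cyclopentyl member shows a reaction energy of -2.4 kcal/mol, the 4-fluorophenyl member one of -7.3 kcal/mol, so that the 4-fluorophenyl member lies 4.9 kcal/mol lower.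

The difference, the 4-fluorophenyl member's reaction energy less the cyclopentyl member's, is what a formal exchange would cost or give: the 4-fluorophenyl member's reaction forwards together with the cyclopentyl member's backwards.

On going from B3LYP-D3(BJ)/def2-SVP to B3LYP-D3(BJ)/def2-TZVP the reaction energy of the cyclopentyl member shifts by -7.3 kcal/mol, the one of the 4-fluorophenyl member by -6.5 kcal/mol; the difference between the two changes by 0.8 kcal/mol, from -5.7 kcal/mol to -4.9 kcal/mol.

For this class the count runs over 388 pairs, which draw on 307 reactions: signs aside, the median is 6.6 kcal/mol for a reaction energy's shift and 0.3 kcal/mol for a difference's change, and 0.8 kcal/mol bounds the change in eight pairs out of ten; a lower member is named at B3LYP-D3(BJ)/def2-SVP in 286 pairs; at B3LYP-D3(BJ)/def2-TZVP that member stays lower in 260, gives way in none, and the call is too close in 26; the pairs counted for the class include this pair.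

If a further pair from the class is to be judged, carry the difference at B3LYP-D3(BJ)/def2-SVP over unchanged; eight times out of ten the difference at B3LYP-D3(BJ)/def2-TZVP lies within 0.8 kcal/mol of that; the ranking is kept in 260 of 286 ranked pairs; for a single reaction energy the median shift is 6.6 kcal/mol: at least twice a difference's 0.3 kcal/mol; agreement between the two settings is counted; the accuracy of either level is a separate matter.

For this pair the rule is off by 0.8 kcal/mol, a miss within the 0.8 kcal/mol that covers eight pairs in ten; and the 4-fluorophenyl member keeps the lower reaction energy from B3LYP-D3(BJ)/def2-SVP to B3LYP-D3(BJ)/def2-TZVP.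

How often such an estimate holds was counted on some computed cases of the class; for further cases it may hold less often.

The reaction energies are better taken from ωB97M-V/def2-TZVP, which on the same geometries gives +4.9 kcal/mol for the cyclopentyl member and +0.8 kcal/mol for the 4-fluorophenyl member. In electronic energy the step for the cyclopentyl member is therefore uphill, not downhill.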